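I start with the drawing: `C/[N:6]=[C:9](\c1cccc([N+](=O)[O-])c1)[N:2]=[N+:8]=[N-:7]>>C[n:6]1[c:9](-c2cccc([N+](=O)[O-])c2)[n:2][n:8][n:7]1`. N6-N7 has to form. It is the one new bond, and nothing breaks outright. N6 carries the methyl group and is double-bonded to C9. C9 carries the nitrophenyl group and N2. N2 opens the chain N2, N8, N7, with the formal plus charge on N8 and the formal minus charge on N7. N6-C9 drops to a single bond. C9-N2 rises to a double bond, and N2-N8 drops to a single bond. The new molecule holds a five-membered ring of four nitrogens and one carbon.

The step drawn here, read from left to right, is an azide-tetrazole ring closure.

Now my open questions. How high is the saddle point on the way to that ring? What happens to that height when I change the kind of energy? From where do I count it?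

Energies are given in electronic energy at ωB97M-V/def2-TZVP//B3LYP-D3(BJ)/def2-SVP in the gas phase, unless something else is named, and a barrier is counted from the reactant at its lowest located minimum. For the bare electronic energy, the calculation has a 13.8 kcal/mol barrier in electronic energy above the reactant at its lowest located minimum at ωB97M-V/def2-TZVP//B3LYP-D3(BJ)/def2-SVP in the gas phase.

Next term. Zero-point energy is the vibrational energy a molecule keeps even in its lowest state. With that term in, I have a 13.4 kcal/mol barrier in electronic energy with zero-point energy above the reactant at its lowest located minimum at ωB97M-V/def2-TZVP//B3LYP-D3(BJ)/def2-SVP in the gas phase. Going from electronic energy to electronic energy with zero-point energy at B3LYP-D3(BJ)/def2-SVP in the gas phase moves the barrier, counted from the reactant at its lowest located minimum, by 0.4 kcal/mol, which counts as about the same.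

Enthalpy comes next, and I write down a 12.9 kcal/mol barrier in enthalpy above the reactant at its lowest located minimum at ωB97M-V/def2-TZVP//B3LYP-D3(BJ)/def2-SVP in the gas phase. Going from electronic energy to enthalpy at B3LYP-D3(BJ)/def2-SVP in the gas phase moves the barrier, counted from the reactant at its lowest located minimum, by 0.9 kcal/mol, which counts as about the same.

On to free energy, where I note a 14.0 kcal/mol barrier in free energy (harmonic, 1 atm) above the reactant at its lowest located minimum at ωB97M-V/def2-TZVP//B3LYP-D3(BJ)/def2-SVP in the gas phase. Going from electronic energy to free energy (harmonic, 1 atm) at B3LYP-D3(BJ)/def2-SVP in the gas phase moves the barrier, counted from the reactant at its lowest located minimum, by 0.2 kcal/mol, which counts as about the same.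

Now the low modes. Here I note a 13.9 kcal/mol barrier in free energy (low modes after Grimme, 1 atm) above the reactant at its lowest located minimum at ωB97M-V/def2-TZVP//B3LYP-D3(BJ)/def2-SVP in the gas phase. Going from electronic energy to free energy (low modes after Grimme, 1 atm) at B3LYP-D3(BJ)/def2-SVP in the gas phase moves the barrier, counted from the reactant at its lowest located minimum, by 0.1 kcal/mol, which counts as about the same.

Then the standard state. I take a 14.0 kcal/mol barrier in free energy (harmonic, 1 M) above the reactant at its lowest located minimum at ωB97M-V/def2-TZVP//B3LYP-D3(BJ)/def2-SVP in the gas phase. With the low modes treated again, I take a 13.9 kcal/mol barrier in free energy (low modes after Grimme, 1 M) above the reactant at its lowest located minimum at ωB97M-V/def2-TZVP//B3LYP-D3(BJ)/def2-SVP in the gas phase.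

Now the zero. Every barrier so far starts at the reactant at its lowest located minimum. The minimum at the reactant end of the path is a starting point of its own. That zero gives me a 13.8 kcal/mol barrier in electronic energy above the minimum at the reactant end of the path at ωB97M-V/def2-TZVP//B3LYP-D3(BJ)/def2-SVP in the gas phase.

Where does the step lead? The path ends at the ring. The step has a reaction energy of -18.1 kcal/mol in electronic energy between the minima at the two ends of the path at B3LYP-D3(BJ)/def2-SVP in the gas phase. The step has a reaction energy of -23.2 kcal/mol in electronic energy between the minima at the two ends of the path at ωB97M-V/def2-TZVP//B3LYP-D3(BJ)/def2-SVP in the gas phase.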